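A: Take `C[S@:8](=[O:6])[C:7]1(CC#N)CCCC[CH2:5]1>>C[S:8][OH:6].N#CC[C:7]1=[CH:5]CCCC1` and track three bonds: H5-O6 forms, while H5-C5 and C7-S8 break. C5-C7 rises to a double bond, and O6-S8 drops to a single bond.

B: The reactant holds a six-membered carbon ring. C5 and C7 are neighbours in it, and S8 is bonded to C7. So O6 takes H5 from C5, and sulfur departs from C7 with that oxygen.

A: The step drawn here, read from left to right, is a sulfoxide syn elimination.

B: What is open, then? How high is the saddle point, and what happens to that number when the kind of energy or the starting point of the count is changed?

A: The convention comes first: what follows is electronic energy at ωB97M-V/def2-TZVP on geometries from B3LYP-D3(BJ)/def2-SVP in the gas phase, with each barrier counted from the reactant at its lowest located minimum, wherever nothing else is named. The step faces a barrier of 38.1 kcal/mol above the reactant at its lowest located minimum, in electronic energy at ωB97M-V/def2-TZVP//B3LYP-D3(BJ)/def2-SVP in the gas phase.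

B: And with the vibrations at their zero point?

A: Then the calculation places it at a barrier of 34.2 kcal/mol above the reactant at its lowest located minimum, in electronic energy with zero-point energy at ωB97M-V/def2-TZVP//B3LYP-D3(BJ)/def2-SVP in the gas phase.

B: What about enthalpy?

A: The enthalpy of activation is the heat taken up in carrying the reactant to the saddle point at constant pressure, with vibrational and thermal terms counted. Here the step carries a barrier of 34.3 kcal/mol above the reactant at its lowest located minimum, in enthalpy at ωB97M-V/def2-TZVP//B3LYP-D3(BJ)/def2-SVP in the gas phase.

B: And the next one along?

A: Next comes a barrier of 33.6 kcal/mol above the reactant at its lowest located minimum, in free energy (harmonic, 1 atm) at ωB97M-V/def2-TZVP//B3LYP-D3(BJ)/def2-SVP in the gas phase.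

B: And the other standard state?

A: That one gives a barrier of 33.6 kcal/mol above the reactant at its lowest located minimum, in free energy (harmonic, 1 M) at ωB97M-V/def2-TZVP//B3LYP-D3(BJ)/def2-SVP in the gas phase.

B: How do the low modes enter?

A: Reworked, they give a barrier of 33.8 kcal/mol above the reactant at its lowest located minimum, in free energy (low modes after Grimme, 1 atm) at ωB97M-V/def2-TZVP//B3LYP-D3(BJ)/def2-SVP in the gas phase. With the standard state changed once more, the step stands at a barrier of 33.8 kcal/mol above the reactant at its lowest located minimum, in free energy (low modes after Grimme, 1 M) at ωB97M-V/def2-TZVP//B3LYP-D3(BJ)/def2-SVP in the gas phase.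

B: Written as a shift, what does that last kind of energy do?

A: The barrier, counted from the reactant at its lowest located minimum, falls by 4.3 kcal/mol when free energy (low modes after Grimme, 1 M) takes the place of electronic energy at B3LYP-D3(BJ)/def2-SVP in the gas phase.

B: Each of those counts from the reactant at its lowest located minimum. Does the path itself begin there?

A: The path starts at a minimum of its own. That zero carries a barrier of 34.3 kcal/mol above the minimum at the reactant end of the path, in electronic energy at ωB97M-V/def2-TZVP//B3LYP-D3(BJ)/def2-SVP in the gas phase.

B: Where does the step lead?

A: The path ends with a reaction energy that comes to -2.6 kcal/mol between the minima at the two ends of the path, in electronic energy at B3LYP-D3(BJ)/def2-SVP in the gas phase. The step shows a reaction energy that comes to 6.1 kcal/mol between the minima at the two ends of the path, in electronic energy at ωB97M-V/def2-TZVP//B3LYP-D3(BJ)/def2-SVP in the gas phase.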